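`[H]/N=[CH:2]/[C:6](O)=[CH:7]\O`

Student: How far does the barrier of this hydrogen shift move when I change the level of theory?

Tutor: Let us start with the bonds. C2-H2 breaks and C7-H2 forms. That is the whole of what the drawn structures demand in terms of bonds to hydrogen, and you can read it off the labelled reaction `[H]/N=[CH:2]/[C:6](O)=[CH:7]\O>>N=[C:2]=[C:6](O)[CH2:7]O`.

In the reactant `[H]/N=[CH:2]/[C:6](O)=[CH:7]\O`, H2 sits on C2, the carbon that is doubly bonded to nitrogen. C2 is joined to C6, which carries a hydroxyl group, and C6 is doubly bonded to C7, which carries the other hydroxyl group and one hydrogen of its own. In the product `N=[C:2]=[C:6](O)[CH2:7]O`, H2 has arrived on C7. With the hydrogen gone from C2, C6-C2 rises to a double bond. With a further hydrogen on C7, C6-C7 drops to a single bond. C2 now holds two double bonds, one to nitrogen and one to C6.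

Now trace the way the hydrogen has to go. C2 and C7 are not bonded to each other; C6 lies between them. At the saddle point the reacting atoms C2, C6, C7 and H2 form a ring of four atoms.

This leaves the questions you came with. How high is the climb to that four-membered ring? What does the step cost between its two ends? And how much does the answer depend on the level named beside it?

One point of bookkeeping comes ahead of any energy: what follows is electronic energy at B3LYP-D3(BJ)/def2-SVP in the gas phase wherever nothing else is named, with each barrier counted from the minimum at the reactant end of the path. The saddle point and the minima on both sides were optimised there, and every other level is a single point on those geometries.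

For the geometry's own level the calculation gives a barrier of 81.9 kcal/mol in electronic energy above the minimum at the reactant end of the path at B3LYP-D3(BJ)/def2-SVP in the gas phase. For the two ends it gives a reaction energy of 26.2 kcal/mol in electronic energy between the minima at the two ends of the path at B3LYP-D3(BJ)/def2-SVP in the gas phase.

Take the same functional and basis set with the dispersion term left off. The calculation then gives a barrier of 81.7 kcal/mol in electronic energy above the minimum at the reactant end of the path at B3LYP/def2-SVP//B3LYP-D3(BJ)/def2-SVP in the gas phase, and going from B3LYP-D3(BJ)/def2-SVP to B3LYP/def2-SVP//B3LYP-D3(BJ)/def2-SVP, in electronic energy in the gas phase, moves the barrier, counted from the minimum at the reactant end of the path, by 0.2 kcal/mol, which counts as about the same. Alongside it stands a reaction energy of 25.7 kcal/mol in electronic energy between the minima at the two ends of the path at B3LYP/def2-SVP//B3LYP-D3(BJ)/def2-SVP in the gas phase.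

Next comes another functional with another basis set. Here the calculation gives a barrier of 85.1 kcal/mol in electronic energy above the minimum at the reactant end of the path at M06-2X/def2-TZVP//B3LYP-D3(BJ)/def2-SVP in the gas phase, along with a reaction energy of 22.4 kcal/mol in electronic energy between the minima at the two ends of the path at M06-2X/def2-TZVP//B3LYP-D3(BJ)/def2-SVP in the gas phase. Against the starting level, going from B3LYP-D3(BJ)/def2-SVP to M06-2X/def2-TZVP//B3LYP-D3(BJ)/def2-SVP, in electronic energy in the gas phase, raises the barrier, counted from the minimum at the reactant end of the path, by 3.2 kcal/mol.

The third functional keeps that second basis set. The calculation gives a barrier of 84.1 kcal/mol in electronic energy above the minimum at the reactant end of the path at ωB97M-V/def2-TZVP//B3LYP-D3(BJ)/def2-SVP in the gas phase, along with a reaction energy of 22.5 kcal/mol in electronic energy between the minima at the two ends of the path at ωB97M-V/def2-TZVP//B3LYP-D3(BJ)/def2-SVP in the gas phase. Against the starting level, going from B3LYP-D3(BJ)/def2-SVP to ωB97M-V/def2-TZVP//B3LYP-D3(BJ)/def2-SVP, in electronic energy in the gas phase, raises the barrier, counted from the minimum at the reactant end of the path, by 2.2 kcal/mol.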